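The problem: take `C[c:5]1o[c:2](=O)[nH:7][c:8]1O>>[H]/[N:7]=[C:8](\O)[C@@:5]1(C)O[C:2]1=O`. How high is the barrier, and what is the reaction energy? What follows is electronic energy at B3LYP-D3/TZVP in the gas phase wherever nothing else is named, with each barrier counted from the reactant as the data set optimised it on its own. The energies are the RGD1 data set's own, at B3LYP-D3/TZVP; the set assigned the saddle point to this reaction with a trained classifier and reports no path followed from it at a DFT level; bond orders and charges are ours, at B3LYP-D3(BJ)/def2-SVP on the data set's geometries.

I begin with the reactant, `C[c:5]1o[c:2](=O)[nH:7][c:8]1O`. It is a ring of five atoms. I read the ring off the labels: C5, the ring oxygen, C2, N7, C8, and back to C5. C5 bears a methyl group. C2 bears the carbonyl oxygen. N7 bears a hydrogen. C8 bears a hydroxyl group.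

I turn to the product, `[H]/[N:7]=[C:8](\O)[C@@:5]1(C)O[C:2]1=O`. I see a ring of three atoms: C5, the ring oxygen and C2. C2 bears a carbonyl oxygen. C5 bears a methyl group and is bonded to C8, which stands outside the ring. C8 is drawn with a double bond to N7 and bears a hydroxyl group. N7 bears a hydrogen.

Which bonds must change? I set the two pictures side by side. C2-C5 forms. N7-C2 breaks. No hydrogen changes its place. I commit to that list.

What kind of transition state does this give? The reacting atoms are C2, C5, C8 and N7, so they form a ring of four atoms. C2 is held by N7 in the reactant and by C5 in the product.

How close are the atoms at the saddle point? The calculation gives lengths of 1.79 Å for C2-C5 and 1.90 Å for N7-C2 at the transition state.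

How much bonding does each contact hold? A word on the scale: the bond orders are of Wiberg's kind, in the IAO basis and the charges are IAO charges, at B3LYP-D3(BJ)/def2-SVP on the data set's geometries. The calculation gives a C2-C5 bond order of 0.41 at the transition state and an N7-C2 bond order of 0.44. On the share of change: C2-C5 has made 46% of its change in bond order, and N7-C2 has made 62% of its change in bond order. For the pair, the two forming and breaking bonds have made 54% of their change in bond order on average.

What of the other two edges of the four-membered ring? The calculation gives an N7-C8 bond order of 1.49 and a C8-C5 bond order of 1.21.

Where does the saddle point stand between the two sides? By the calculation, the saddle point is central.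

The energies come next. How high is the climb? The calculation gives a 69.1 kcal/mol barrier in electronic energy at B3LYP-D3/TZVP in the gas phase (above the reactant as the data set optimised it on its own).

How do the two sides compare? The calculation gives a reaction energy of 23.4 kcal/mol in electronic energy at B3LYP-D3/TZVP in the gas phase (between the molecules of the two sides, each as the data set optimised it on its own).

And the way back? The calculation gives a reverse barrier of 45.7 kcal/mol in electronic energy at B3LYP-D3/TZVP in the gas phase (above the product as the data set optimised it on its own).

Answer: a barrier of 69.1 kcal/mol in electronic energy at B3LYP-D3/TZVP in the gas phase (above the reactant as the data set optimised it on its own); a reaction energy of 23.4 kcal/mol in electronic energy at B3LYP-D3/TZVP in the gas phase (between the molecules of the two sides, each as the data set optimised it on its own).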